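Which bonds have to be made and broken in `C[N:9]1[C:5](=[O:7])[C:6](=[O:2])[CH:8]=[C:4]1c1ccc(-c2ccoc2)cc1>>C/[N:9]=[C:4](\c1ccc(-c2ccoc2)cc1)[CH:8]=[C:6]=[O:2].[C-:5]#[O+:7]`?

N9-C5 and C5-C6 are the two bonds that have to break. The step drawn here, read from left to right, is a loss of carbon monoxide from a pyrrole-2,3-dione to an imidoylketene.

Start with the reactant, `C[N:9]1[C:5](=[O:7])[C:6](=[O:2])[CH:8]=[C:4]1c1ccc(-c2ccoc2)cc1`, a five-membered ring of N9, C5, C6, C8 and C4. N9 bears a methyl group and is bonded to C5 and C4. C5 is a carbonyl carbon with O7, and it is joined to C6, a second carbonyl carbon, with O2. C8 bears the lone hydrogen of this ring and is double-bonded to C4. C4 carries a phenyl ring, and that phenyl ring has a furan ring at its para position.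

Cutting C5 out at both of its ring bonds opens the ring to the chain `C/[N:9]=[C:4](/[CH:8]=[C:6]=[O:2])c1ccc(-c2ccoc2)cc1`, and C5 departs with O7 as `[C-:5]#[O+:7]`. New bonds between atoms that start apart are absent from this step; the remaining changes are changes of bond order along the chain. N9-C4 rises to a double bond. This is an imine, with the methyl group on N9 and the aryl group on C4. C8-C4 drops to a single bond. C6-C8 rises to a double bond, and C6, now bonded to C8 and O2 alone, is the ketene carbon. C5-O7 goes from the double bond of the reactant to the triple bond of the small product, drawn with a formal negative charge on C5 and a formal positive charge on O7.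

The zero of every barrier is the reactant at its lowest located minimum; the level is B3LYP-D3(BJ)/def2-SVP throughout, and the kind of energy is electronic; nothing was optimised in a solvent model: the gas-phase geometries are kept, and the energy in such a model is computed on them as they are. For this step a barrier of 45.7 kcal/mol in the gas phase stands beside one of 48.6 kcal/mol in a conductor-like polarizable continuum model of toluene: the change of medium shifts the barrier by +2.9 kcal/mol. With 245 steps of this class counted, the median shift of the barrier is +2.8 kcal/mol; eight of ten lie between +2.1 kcal/mol and +3.2 kcal/mol; this step belongs to those counted and lies within that span. For a further step that belongs to this class, add 2.8 kcal/mol to its barrier in the gas phase to estimate the one in the conductor-like model of toluene; that estimate has a margin of 0.7 kcal/mol, the farthest that the span runs from its median; the margin takes up the spread of the shift: how near a continuum model comes to a real solvent is another matter. Taking this step as the case, 45.7 kcal/mol plus 2.8 kcal/mol is 48.5 kcal/mol, while the conductor-like model of toluene gives 48.6 kcal/mol; the gap, 0.1 kcal/mol, lies inside the margin; had nothing been added, 2.9 kcal/mol would lie between the two.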